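The question is which bonds change in the step drawn here, and how this step stands among the steps of its class.

In the reactant `CC(=O)OC[C:5]1=[C:8](C(F)(F)F)[N:9](C)[C:7](=[O:6])[C:1]1=O`, N9 carries a methyl group, C8 a trifluoromethyl group and C5 an acetoxymethyl group, while C1 and C7 each carry a doubly bonded oxygen, O6 being the one on C7. The product side holds two molecules, `CC(=O)OC[C:5](/[C:8](C(F)(F)F)=[N:9]/C)=[C:1]=O` and `[C-:7]#[O+:6]`. As drawn, from left to right, this step is a loss of carbon monoxide from a pyrrole-2,3-dione to an imidoylketene.

The reactant holds a five-membered ring of four carbons and one nitrogen. Within that ring, C7 stands between N9 and C1. Two bonds break, N9-C7 and C7-C1, and these are the two bonds that tie C7 to the ring. The ring opens, and C7 leaves with O6 as a separate diatomic molecule, drawn with a formal negative charge on C7 and a formal positive charge on O6. C7-O6 rises from a double to a triple bond. No single bond joins two atoms that were apart in the reactant; the new bonds of the product side are added bonds between neighbours. N9-C8 rises to a double bond, which makes an imine with N9 bonded to C8 and its methyl group alone. C5-C8 drops to a single bond. C1-C5 rises to a double bond. C1 now stands between two double bonds, one to C5 and one to its oxygen, and this is the ketene unit. C8, the imine carbon, is the link between that unit and N9.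

Only the level of the energy changes: the geometries are those of B3LYP-D3(BJ)/def2-SVP; the comparison is of electronic energies in the gas phase; by reaction energy is meant the difference between the separate, relaxed molecules of the two sides.

The reaction energy of this step is 37.8 kcal/mol at B3LYP-D3(BJ)/def2-SVP, 27.6 kcal/mol at ωB97M-V/def2-TZVP: a shift of -10.2 kcal/mol.

For this class (226 counted steps), the shift has a median of -10.5 kcal/mol, eight of ten from -11.2 kcal/mol to -9.6 kcal/mol; this step is among those counted and lies inside that span.

On a further step of the class, take 10.5 kcal/mol off its reaction energy at B3LYP-D3(BJ)/def2-SVP to estimate the one at ωB97M-V/def2-TZVP, usually to within 0.9 kcal/mol, that span's farthest reach from its median; that margin is on the change of level alone.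

On this step: 37.8 kcal/mol less 10.5 kcal/mol gives 27.3 kcal/mol; the value computed at ωB97M-V/def2-TZVP is 27.6 kcal/mol, 0.3 kcal/mol away, inside the margin.

How often such an estimate holds was counted on some computed cases of the class; for further cases it may hold less often.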